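Straight from the drawing, the groups at the reacting atoms in `C/[N+:7]([CH2-:5])=[CH:8]/C#N.C/[CH:2]=[CH:4]/C=O>>C[N:7]1[CH2:5][C@H:4](C=O)[C@@H:2](C)[C@@H:8]1C#N` are a cyano group on C8, a methyl group on C2, an aldehyde group on C4 and a methyl group on N7, while C5 carries hydrogens alone. As drawn, from left to right, this step is a 1,3-dipolar cycloaddition of an azomethine ylide to an alkene. The ylide, `C/[N+:7]([CH2-:5])=[CH:8]/C#N`, is a chain of three atoms: C5, N7 and C8. As drawn, it has a positive charge on N7 and a negative charge on C5, and N7 is double-bonded to C8. C5 is a bare methylene end with two hydrogens. C8, at the other end, has one hydrogen and the cyano group, whose carbon is bonded straight to it. The methyl group stands on the middle atom of the chain.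

The alkene, `C/[CH:2]=[CH:4]/C=O`, is crotonaldehyde: a carbon-carbon double bond between C2 and C4, with the methyl group and the aldehyde group trans across it as drawn. Each of these two carbons has one hydrogen and one group. The carbonyl carbon of the aldehyde group is bonded directly to C4.

Two bonds form, and both are carbon-carbon bonds. C8-C2 forms between the cyano-bearing end of the ylide and the methyl-bearing carbon of the alkene. C5-C4 forms between the methylene end and the aldehyde-bearing carbon. C2-C4 drops to a single bond, and so does N7-C8. C5-N7 is a single bond in both drawings. No bond breaks outright.

What comes out is `C[N:7]1[CH2:5][C@H:4](C=O)[C@@H:2](C)[C@@H:8]1C#N`, a saturated five-membered ring of N7, C5, C4, C2 and C8. Walking round it from N7, C5 is still a methylene, C4 holds the aldehyde group, C2 the methyl group and C8 the cyano group, and C8 is bonded back to N7, which keeps its methyl group. The product carries no formal charges. The drawing fixes the stereochemistry at C4, C2 and C8, three stereocentres in all. The cyano and aldehyde groups come through as drawn. The path here runs through the exo transition state, with the aldehyde's carbonyl group s-trans to the reacting C2-C4 double bond.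

Counted from the complex of the two partners, the energies are electronic, at B3LYP-D3(BJ)/def2-SVP in the gas phase; how far a bond has come is measured by the share made of its change in Wiberg bond order from end to end of the path. The step has a barrier of 9.8 kcal/mol and a reaction energy of -39.3 kcal/mol. At the saddle point C8-C2 measures 2.33 Å (bond order 0.31) and C5-C4 measures 2.42 Å (bond order 0.26). 29%: so far, on the mean, the two forming bonds have come at the saddle point; over 258 steps of the class, computed alike, the median is 27%, and the middle eight tenths run from 20% to 30%: this step lies at the upper edge of that span, within a point of its end. Up to a reaction energy of -43.0 kcal/mol, their median, these steps make up the more downhill half, with saddle points at a median of 26%; the other half at 27%: within a point of each other: in this class the two halves do not part; this step is of the less downhill half. Three classes, computed alike and ordered by their median reaction energies, each with that median and, behind it, the median of how far the bonds have come at its saddle points: this step's own class, 258 steps: -43.0 kcal/mol, 27%; 342 steps of the kind a [2+2] cycloaddition of a ketene with a carbonyl compound to a beta-lactone: -30.7 kcal/mol, 34%; 44 steps of the kind a loss of carbon dioxide from a 1,3,4-oxathiazol-2-one to a nitrile sulfide: +8.6 kcal/mol, 62%. In this step's class the bonds have come within 7 points of the class's median in eight of ten or more of the steps: so much to allow for on a next step of the class. For steps of this kind the more reliable ωB97M-V/def2-TZVP puts the reaction energy about 9 kcal/mol lower than B3LYP-D3(BJ)/def2-SVP does, which would make it about -48 kcal/mol for this step. At ωB97M-V/def2-TZVP the median reaction energy for this step's class would be about -52 kcal/mol in place of -43.0 kcal/mol. At ωB97M-V/def2-TZVP the median reaction energy for the loss of carbon dioxide from a 1,3,4-oxathiazol-2-one to a nitrile sulfide would be about +18 kcal/mol in place of +8.6 kcal/mol.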